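Take `C/[N:5]=[N+:4](\C)[N-:7]C(=O)C(F)(F)F.C/[CH:2]=[CH:8]/[N+](=O)[O-]>>C[N:5]1[N:4](C)[N:7](C(=O)C(F)(F)F)[C@@H:2](C)[C@@H:8]1[N+](=O)[O-]`: the bonds to make are N5-C8 and N7-C2, and no bond has to break outright. The step drawn here, read from left to right, is a 1,3-dipolar cycloaddition of an azimine to an alkene. The azimine is a chain of three nitrogens with N4 in the middle, formally positive and carrying a methyl group. N5 at one end carries a methyl group of its own and is double-bonded to N4. N7 at the other end is formally negative and carries a trifluoroacetyl group, a carbonyl with a trifluoromethyl group on its carbon. The partner is a nitroalkene: C2 carries a methyl group and C8 carries the nitro group, and the two groups are drawn trans across the C8-C2 double bond. Each end of the nitrogen chain pairs with one alkene carbon, N5 with the nitro-bearing C8 and N7 with the methyl-bearing C2. On the nitrogen side, N5-N4 drops to a single bond; on the carbon side, C8-C2 drops to a single bond. The product is a saturated five-membered ring of three nitrogens and two carbons, running N5, N4, N7, C2, C8 and back to N5. Its three nitrogens are neutral as drawn, each with three single bonds and one substituent outside the ring. Both C2 and C8 are drawn as stereocentres. The barriers told here are electronic energies, all at B3LYP-D3(BJ)/def2-SVP; the geometries are those optimised in the gas phase, and a solvent model enters by single-point energies on them; the zero of every barrier is the separated molecules. For this step the calculation gives a barrier of 4.4 kcal/mol in a conductor-like polarizable continuum model of acetonitrile and of 3.6 kcal/mol in the SMD (solvation model based on density) continuum model of acetonitrile; the shift with the change of model is -0.8 kcal/mol. Taking the 224 counted steps of the class together, this change of model moves the barrier by -0.7 kcal/mol in the median; -1.2 kcal/mol to -0.3 kcal/mol covers eight of ten steps; this step, itself counted, lies within that span. Turning to a further step of this class, the class's rule gives that step's barrier in the SMD model of acetonitrile as the one in the conductor-like model of acetonitrile less 0.7 kcal/mol, the margin being 0.5 kcal/mol, the farthest that the span runs from its median; the margin is as wide as the shift scatters in the class and says nothing of a model's accuracy; the margin of this class is larger than half of its median shift (0.5 kcal/mol against 0.7 kcal/mol): in eight of ten counted steps the barrier shifts the same way, by -1.2 kcal/mol at one end and -0.3 kcal/mol at the other. For the step at hand, 4.4 kcal/mol less 0.7 kcal/mol gives 3.7 kcal/mol; in the SMD model of acetonitrile the calculation finds 3.6 kcal/mol, so that 0.1 kcal/mol lies between the two, inside the margin; had nothing been taken off, 0.8 kcal/mol would lie between the two. This step's numbers are for its exo transition state. On the same geometries the more reliable ωB97M-V/def2-TZVP puts this step's gas-phase barrier 7.6 kcal/mol higher than B3LYP-D3(BJ)/def2-SVP does.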